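`[H]/N=[C:5](/N)[O:1][CH:7]=O`

The ring in which the bonds change has four atoms at the saddle point, C5, O1, C7 and H7, and the reaction as drawn labels all but H7, the hydrogen that starts on C7: `[H]/N=[C:5](/N)[O:1][CH:7]=O>>[H]/N=[CH:5]/N.O=[C:7]=[O:1]`. Sorted by what happens to the bonds, this step stands with steps that start from one molecule, from two public data sets, recomputed at one level, in which likewise a carbon-hydrogen bond forms, a carbon-hydrogen bond breaks, a carbon-oxygen bond breaks and a carbon-oxygen single bond becomes a double bond. Of a structure only the changing bonds, and which of them have an atom in common, decide on membership; 9 non-hydrogen atoms is the largest member's size.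

What is the starting molecule? It is `[H]/N=[C:5](/N)[O:1][CH:7]=O`, a single open-chain molecule with two carbon atoms, C5 and C7, linked through O1. C5 has three neighbours: a nitrogen that is doubly bonded to C5 and bears one hydrogen, an amino group, and O1. C7 is a formyl carbon: it bears H7, a doubly bonded oxygen, and O1. No atom carries a formal charge as drawn.

Which bonds change? The C7-H7 bond breaks and the C5-H7 bond forms. In the same step the C5-O1 bond breaks, and the C7-O1 bond rises to a double bond.

What comes out of the step? Two molecules stand on the right of the arrow. One is formamidine, `[H]/N=[CH:5]/N`, in which C5 now bears the former H7 in place of O1. The other is carbon dioxide, `O=[C:7]=[O:1]`, in which C7 now bears two doubly bonded oxygens, O1 among them, and no hydrogen.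

The two barriers told here count from the minimum at the reactant end of the path; in this class one molecule passes through the saddle point; all at B3LYP-D3(BJ)/def2-SVP in the gas phase, the geometries and harmonic frequencies too. Vibrations keep half a quantum each even at absolute zero: the zero-point energy; its change on the way to the saddle point goes into the barrier. The electronic barrier of this step, 58.1 kcal/mol, becomes 53.9 kcal/mol with zero-point energy: the correction amounts to -4.2 kcal/mol. Among 63 steps of this class the correction runs from -5.5 kcal/mol to -3.4 kcal/mol in four cases of five, with -4.3 kcal/mol as its median; the step told here lies inside that range. An estimate for a further step of the class: its electronic barrier with 4.3 kcal/mol taken off, give or take 1.2 kcal/mol; at least four counted steps in five bear that out. What the median correction gives here, 53.8 kcal/mol, misses the computed 53.9 kcal/mol by 0.1 kcal/mol: inside the margin.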